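`C[Se@@:5](=[O:9])[C@H:7]1CC[CH2:6]1`

The question is what barrier and what reaction energy this selenium step has at each level of theory on hand, and what shift each level brings against the level of the geometry.

Se5 carries a methyl group, the oxygen O9 and the ring carbon C7, and C7 belongs to a four-membered carbon ring. C6 is the ring neighbour of C7 and carries H6. Drawn with its labels, the reaction is `C[Se@@:5](=[O:9])[C@H:7]1CC[CH2:6]1>>C[Se:5][OH:9].C1C[CH:6]=[CH:7]1`. Reading the two sides, H6-O9 forms, H6-C6 breaks and C7-Se5 breaks, Se5-O9 drops to a single bond, and C6-C7 rises to a double bond within the four-membered ring. Selenium keeps its methyl group and O9, and O9 now carries the former H6. The step drawn here, read from left to right, is a selenoxide syn elimination.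

The saddle point and the minima on both sides were optimised at B3LYP-D3(BJ)/def2-SVP, and every other level here is a single point on those geometries. Three questions are open. How high is the barrier at the level of the geometry? What reaction energy belongs to it? What shift does each other level bring?

For the answer, unless something else is named, an energy here is an electronic energy at B3LYP-D3(BJ)/def2-SVP in the gas phase, and a barrier is counted from the reactant at its lowest located minimum. The calculation finds a barrier of 22.4 kcal/mol in electronic energy above the reactant at its lowest located minimum at B3LYP-D3(BJ)/def2-SVP in the gas phase. For the step as a whole there is a reaction energy in electronic energy between the separate, relaxed molecules of the two sides at B3LYP-D3(BJ)/def2-SVP in the gas phase that comes to 8.7 kcal/mol.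

What does a change of basis set alone give? The first single point has a barrier of 25.6 kcal/mol in electronic energy above the reactant at its lowest located minimum at B3LYP-D3(BJ)/def2-TZVP//B3LYP-D3(BJ)/def2-SVP in the gas phase. Across the whole step it has a reaction energy in electronic energy between the separate, relaxed molecules of the two sides at B3LYP-D3(BJ)/def2-TZVP//B3LYP-D3(BJ)/def2-SVP in the gas phase that comes to 9.3 kcal/mol. Going from B3LYP-D3(BJ)/def2-SVP to B3LYP-D3(BJ)/def2-TZVP//B3LYP-D3(BJ)/def2-SVP, in electronic energy in the gas phase, raises the barrier, counted from the reactant at its lowest located minimum, by 3.2 kcal/mol.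

Four further levels remain, all on the basis set of that single point, each with a functional of its own. What does each of them give?

The first of the four yields a barrier of 26.8 kcal/mol in electronic energy above the reactant at its lowest located minimum at PBE0-D3(BJ)/def2-TZVP//B3LYP-D3(BJ)/def2-SVP in the gas phase. Its figure for the whole step is a reaction energy in electronic energy between the separate, relaxed molecules of the two sides at PBE0-D3(BJ)/def2-TZVP//B3LYP-D3(BJ)/def2-SVP in the gas phase that comes to 13.5 kcal/mol. Going from B3LYP-D3(BJ)/def2-SVP to PBE0-D3(BJ)/def2-TZVP//B3LYP-D3(BJ)/def2-SVP, in electronic energy in the gas phase, raises the barrier, counted from the reactant at its lowest located minimum, by 4.4 kcal/mol.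

The second of the four brings a barrier of 29.3 kcal/mol in electronic energy above the reactant at its lowest located minimum at M06-2X/def2-TZVP//B3LYP-D3(BJ)/def2-SVP in the gas phase. For the whole step it brings a reaction energy in electronic energy between the separate, relaxed molecules of the two sides at M06-2X/def2-TZVP//B3LYP-D3(BJ)/def2-SVP in the gas phase that comes to 7.6 kcal/mol. Going from B3LYP-D3(BJ)/def2-SVP to M06-2X/def2-TZVP//B3LYP-D3(BJ)/def2-SVP, in electronic energy in the gas phase, raises the barrier, counted from the reactant at its lowest located minimum, by 6.9 kcal/mol.

The third of the four assigns the step a barrier of 31.0 kcal/mol in electronic energy above the reactant at its lowest located minimum at ωB97X-D/def2-TZVP//B3LYP-D3(BJ)/def2-SVP in the gas phase. Beside that stands a reaction energy in electronic energy between the separate, relaxed molecules of the two sides at ωB97X-D/def2-TZVP//B3LYP-D3(BJ)/def2-SVP in the gas phase that comes to 10.3 kcal/mol. Going from B3LYP-D3(BJ)/def2-SVP to ωB97X-D/def2-TZVP//B3LYP-D3(BJ)/def2-SVP, in electronic energy in the gas phase, raises the barrier, counted from the reactant at its lowest located minimum, by 8.6 kcal/mol.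

The fourth and last assigns the step a barrier of 30.1 kcal/mol in electronic energy above the reactant at its lowest located minimum at ωB97M-V/def2-TZVP//B3LYP-D3(BJ)/def2-SVP in the gas phase. Beside that stands a reaction energy in electronic energy between the separate, relaxed molecules of the two sides at ωB97M-V/def2-TZVP//B3LYP-D3(BJ)/def2-SVP in the gas phase that comes to 8.5 kcal/mol. Going from B3LYP-D3(BJ)/def2-SVP to ωB97M-V/def2-TZVP//B3LYP-D3(BJ)/def2-SVP, in electronic energy in the gas phase, raises the barrier, counted from the reactant at its lowest located minimum, by 7.7 kcal/mol.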